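Start with the left side of `C/[CH:9]=[N+:7]1/CCC(=O)[N-:5]1.C[N:1]=[CH2:2]>>C[C@@H:9]1[N:7]2CCC(=O)[N:5]2[CH2:2][N:1]1C`. C9 carries a methyl group and one hydrogen and is double-bonded to N7, which bears the formal positive charge. N5 bears the formal negative charge; it is bonded directly to N7 and also to a carbonyl carbon. That molecule is built on a five-membered ring. In the partner, N1 carries a methyl group and C2 is a methylene end.

As drawn, from left to right, this step is a 1,3-dipolar cycloaddition of an azomethine imine to an imine.

Which bonds must change? The new bonds are C9-N1 and N5-C2, and a second ring closes through them. C9-N7 drops to a single bond, and N1-C2 drops to a single bond. The transition state in the calculation is endo.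

How high is the barrier of this step, and what becomes of that number when the way of counting changes? A starting convention is needed before any answer: what follows is electronic energy at ωB97M-V/def2-TZVP on geometries from B3LYP-D3(BJ)/def2-SVP in the gas phase, with each barrier counted from the separated molecules, wherever nothing else is named. On that footing the step has a 9.4 kcal/mol barrier above the separated molecules, in electronic energy at ωB97M-V/def2-TZVP//B3LYP-D3(BJ)/def2-SVP in the gas phase.

What happens to this number when the kind of energy changes, with the saddle point and the molecules left as they are? With vibrations brought in, the step shows an 11.6 kcal/mol barrier above the separated molecules, in electronic energy with zero-point energy at ωB97M-V/def2-TZVP//B3LYP-D3(BJ)/def2-SVP in the gas phase. The next kind of energy gives a 10.6 kcal/mol barrier above the separated molecules, in enthalpy at ωB97M-V/def2-TZVP//B3LYP-D3(BJ)/def2-SVP in the gas phase. The calculation then arrives at a 24.8 kcal/mol barrier above the separated molecules, in free energy (harmonic, 1 atm) at ωB97M-V/def2-TZVP//B3LYP-D3(BJ)/def2-SVP in the gas phase.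

What do the soft vibrations contribute? The treatment of low modes after Grimme gives each vibration an entropy between that of a harmonic oscillator and that of a free rotor, closer to the rotor the softer the vibration, while zero-point energy and enthalpy stay harmonic. This treatment yields a 24.8 kcal/mol barrier above the separated molecules, in free energy (low modes after Grimme, 1 atm) at ωB97M-V/def2-TZVP//B3LYP-D3(BJ)/def2-SVP in the gas phase.

The standard state is the next thing to vary. The harmonic treatment now yields a 22.9 kcal/mol barrier above the separated molecules, in free energy (harmonic, 1 M) at ωB97M-V/def2-TZVP//B3LYP-D3(BJ)/def2-SVP in the gas phase. The treatment of low modes yields a 22.9 kcal/mol barrier above the separated molecules, in free energy (low modes after Grimme, 1 M) at ωB97M-V/def2-TZVP//B3LYP-D3(BJ)/def2-SVP in the gas phase.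

What does the choice of level do, with the geometries held fixed? Level after level on the same structures (the saddle point and the minima on both sides, from B3LYP-D3(BJ)/def2-SVP), the barrier in electronic energy above the separated molecules in the gas phase reads 5.4 kcal/mol at B3LYP-D3(BJ)/def2-SVP, 14.3 kcal/mol at B3LYP/6-31G(d), 7.9 kcal/mol at M06-2X/6-311+G(d,p), 7.7 kcal/mol at PBE0-D3(BJ)/def2-TZVP and 9.4 kcal/mol at ωB97M-V/def2-TZVP.

Each of these levels can also be set against the one that produced the geometries. From B3LYP-D3(BJ)/def2-SVP to B3LYP/6-31G(d)//B3LYP-D3(BJ)/def2-SVP the barrier, counted from the separated molecules, rises by 8.9 kcal/mol; both barriers are in electronic energy in the gas phase. Next, from B3LYP-D3(BJ)/def2-SVP to M06-2X/6-311+G(d,p)//B3LYP-D3(BJ)/def2-SVP the barrier, counted from the separated molecules, rises by 2.5 kcal/mol; both barriers are in electronic energy in the gas phase. Then, from B3LYP-D3(BJ)/def2-SVP to PBE0-D3(BJ)/def2-TZVP//B3LYP-D3(BJ)/def2-SVP the barrier, counted from the separated molecules, rises by 2.3 kcal/mol; both barriers are in electronic energy in the gas phase.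

One question remains open on the barrier: what does a surrounding medium do? At B3LYP-D3(BJ)/def2-SVP, in electronic energy, a conductor-like polarizable continuum model of acetonitrile in place of the gas phase raises the barrier, counted from the separated molecules, by 4.2 kcal/mol. Beside it, at B3LYP-D3(BJ)/def2-SVP, in electronic energy, the SMD (solvation model based on density) continuum model of acetonitrile in place of the gas phase raises the barrier, counted from the separated molecules, by 3.5 kcal/mol. The other solvent comes next, and at B3LYP-D3(BJ)/def2-SVP, in electronic energy, a conductor-like polarizable continuum model of toluene in place of the gas phase raises the barrier, counted from the separated molecules, by 2.2 kcal/mol. To complete the series, at B3LYP-D3(BJ)/def2-SVP, in electronic energy, the SMD (solvation model based on density) continuum model of toluene in place of the gas phase raises the barrier, counted from the separated molecules, by 1.5 kcal/mol.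

Where does the step lead? It ends in `C[C@H]1N(C)CN2C(=O)CCN12`.

The path has a reaction energy of -22.7 kcal/mol between the minima at the two ends of the path, in electronic energy at B3LYP-D3(BJ)/def2-SVP in the gas phase.

The path shows a reaction energy of -26.9 kcal/mol between the minima at the two ends of the path, in electronic energy at ωB97M-V/def2-TZVP//B3LYP-D3(BJ)/def2-SVP in the gas phase.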